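`C=C/[CH:7]=[N+:9](/C)[O-:6].C[C:5]#[CH:4]>>C=C[C@@H:7]1[N:9](C)[O:6][CH:4]=[C:5]1C`

`C/[N+:9]([O-:6])=[CH:7]/C1CC1.C[C:5]#[CH:4]>>C[N:9]1[O:6][CH:4]=[C:5](C)[C@@H:7]1C1CC1`

The two reactions shown share their class: either one, taken from left to right as drawn, is a 1,3-dipolar cycloaddition of a nitrone to an alkyne.

One group separates the two reactions: the vinyl member carries a vinyl group on C7 of the nitrone, and the cyclopropyl member carries at that position a cyclopropyl group, bonded to C7 through one carbon of its three-membered ring. On the left-hand side of each reaction stand two separate molecules. One is the nitrone, with a C7-N9 double bond, a positive formal charge on N9, a negative formal charge on O6 and a methyl group on N9. The other is the alkyne, with a C5-C4 triple bond, a methyl group on C5 and a hydrogen on C4. On the right-hand side stands a single molecule, built on a five-membered ring of C7, N9, O6, C4 and C5, and it carries no formal charges. In both reactions two bonds form, C7-C5 and O6-C4. C7-N9 drops to a single bond, and C5-C4 is a double bond on the right-hand side. No bond between two atoms is gone altogether. The varied group stands on C7 on both sides, directly on an atom whose bonds change.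

Reactants and products keep the structures optimised at B3LYP-D3(BJ)/def2-SVP, at whichever level their energy is computed; two reaction energies within 1.0 kcal/mol of each other are too close to call; otherwise the more negative one is named as the lower; only the level changes; the reaction energies stay electronic and in the gas phase; both reaction energies are defined alike: the difference between the separate, relaxed molecules of the two sides, with the left-hand side subtracted.

The reaction energies at B3LYP/def2-SVP are -34.8 kcal/mol (the vinyl member) and -39.8 kcal/mol (the cyclopropyl member); the two differ by 5.0 kcal/mol, with the cyclopropyl member the lower.

At B3LYP-D3(BJ)/def2-SVP the reaction energy of the vinyl member is -41.0 kcal/mol and that of the cyclopropyl member -47.1 kcal/mol; the two differ by 6.1 kcal/mol, with the cyclopropyl member the lower.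

Subtracting the vinyl member's reaction energy from the cyclopropyl member's gives the energy of a formal exchange: the cyclopropyl member's reaction forwards, the vinyl member's backwards.

The shifts from B3LYP/def2-SVP to B3LYP-D3(BJ)/def2-SVP are -6.2 kcal/mol (the vinyl member) and -7.3 kcal/mol (the cyclopropyl member); the difference was -5.0 kcal/mol and becomes -6.1 kcal/mol: a change of 1.1 kcal/mol.

For 301 pairs from 307 reactions of the class, the median sizes are 6.6 kcal/mol for the shift of a reaction energy and 0.6 kcal/mol for the change of a difference; in eight pairs out of ten the change stays at 1.3 kcal/mol or less; for the 211 pairs that can be ranked at B3LYP/def2-SVP, the ranking at B3LYP-D3(BJ)/def2-SVP is the same in 178, reversed in none and too close to call in 33; that count includes this pair.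

Looking ahead to the next pair of this class, no correction is applied: the difference at B3LYP/def2-SVP is taken over at B3LYP-D3(BJ)/def2-SVP, and eight times out of ten that misses by 1.3 kcal/mol or less; in 178 of the 211 ranked pairs the lower member stays the same; the 0.6 kcal/mol of a difference compares with 6.6 kcal/mol for a reaction energy on its own: at least double; the 1.3 kcal/mol reflects how the differences scatter, not how accurate either level is.

In this pair the difference changes by 1.1 kcal/mol, within the rule's 1.3 kcal/mol; the ranking is the same both times: the cyclopropyl member lies lower at B3LYP/def2-SVP and at B3LYP-D3(BJ)/def2-SVP.

How often such an estimate holds was counted on some computed cases of the class; for further cases it may hold less often.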